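Which groups sit on the reacting atoms of `[H]/N=C(\C[CH:5]=[O:3])[CH:4]([OH:1])[CH3:2]>>[H]/N=C(\C[CH:5]([OH:3])[CH3:2])[CH:4]=[O:1]`? In the reactant, C4 carries a hydroxyl group made of O1 and H1, the methyl carbon C2 and one hydrogen, while C5 is the carbon of an aldehyde group with O3 as its oxygen.

This step is classed by the bonds that change in it: a carbon-carbon bond forms, a hydrogen-oxygen bond forms, a carbon-carbon bond breaks, a hydrogen-oxygen bond breaks, a carbon-oxygen single bond becomes a double bond and a carbon-oxygen double bond becomes a single bond; the other members are steps that start from one molecule, taken from two public data sets and computed anew, that share this pattern. Of a structure only the changing bonds, and which of them have an atom in common, decide on membership; 10 non-hydrogen atoms is the largest member's size.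

How are C4 and C5 linked? C4 is bonded directly to the carbon of an imine group, and C5 reaches that same carbon through one methylene group.

Which bonds to carbon and hydrogen change between the named atoms? C2-C4 breaks and C5-C2 forms, and O1-H1 breaks and O3-H1 forms.

What becomes of the two carbon-oxygen bonds? C4-O1 rises to a double bond, and C5-O3 drops to a single bond.

Where do the reacting atoms stand at the saddle point? C4, O1, H1, O3, C5 and C2 form a ring of six atoms there.

What is new in the product? C5 now bears the methyl group, a hydroxyl group made of O3 and the former H1, and one hydrogen, and C4 is the carbon of an aldehyde group with O1 as its oxygen.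

The geometries come from B3LYP-D3(BJ)/def2-SVP; the barriers, electronic energies in the gas phase, count from the minimum at the reactant end of the path.

At M06-2X/def2-TZVP this step's barrier is 70.1 kcal/mol, at ωB97M-V/def2-TZVP 70.5 kcal/mol: a move by +0.4 kcal/mol. That move has a median of +0.4 kcal/mol in its class (178 steps computed alike) and runs from -0.5 kcal/mol to +2.2 kcal/mol in eight of ten: this step lies inside that span. A small median move, +0.4 kcal/mol: the allowance is what to mind; for a next step computed alike expect the barrier at ωB97M-V/def2-TZVP within 1.8 kcal/mol of its barrier at M06-2X/def2-TZVP plus the class's median: of the steps counted, eight of ten or more bear that out. Left as it stands, this step's 70.1 kcal/mol at M06-2X/def2-TZVP lies 0.4 kcal/mol from its barrier at ωB97M-V/def2-TZVP; the class's median added gives a sum of 70.5 kcal/mol, 0.0 kcal/mol away: within the allowance. The 178 steps counted include this step.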